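`CC(C)/[CH:5]=[S+:8]/[O-:3].O=C[CH:6]=[CH2:4]>>CC(C)[C@H:5]1[S:8][O:3][CH2:4][C@@H:6]1C=O`

`CC(C)/[CH:5]=[S+:8]/[O-:3].C[CH:6]=[CH2:4]>>CC(C)[C@H:5]1[S:8][O:3][CH2:4][C@@H:6]1C`

One class holds both reactions shown: taken from left to right as drawn, either one is a 1,3-dipolar cycloaddition of a sulfine (a thiocarbonyl oxide) to an alkene.

Same in both reactions: the left-hand side holds the sulfine, with the isopropyl group and one hydrogen on C5, C5 double-bonded to S8, and O3 on S8. S8 carries the formal positive charge, O3 the formal negative one. Beside the sulfine stands an alkene, its methylene end C4 double-bonded to C6. The right-hand side of each reaction is one molecule: a saturated five-membered ring running C5, S8, O3, C4, C6 and back to C5, with both formal charges gone. Two bonds are new on that side, C5-C6 and O3-C4, the same pair in both members. C5-S8 drops to a single bond, and C6-C4 drops to a single bond. The one group that is changed stands on C6: the formyl member has a formyl group there, the methyl member a methyl group. On the left-hand side that group is attached to the alkene carbon C6, an atom whose bonds change. On the right-hand side it is attached to that same atom, now the ring carbon bonded to C5 and C4.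

Reactants and products keep the structures optimised at B3LYP-D3(BJ)/def2-SVP, at whichever level their energy is computed; lower means further towards the negative; at 1.0 kcal/mol or less apart, two reaction energies are too close to call; only the level changes; the reaction energies stay electronic and in the gas phase; right-hand side less left-hand side, taken between the separate, relaxed molecules of the two sides: that is either member's reaction energy.

Taken at B3LYP-D3(BJ)/def2-SVP, the reaction energy is -40.5 kcal/mol in the formyl member's case and -43.9 kcal/mol in the methyl member's: the methyl member is lower in reaction energy by 3.4 kcal/mol.

The formyl member has a reaction energy of -22.9 kcal/mol at B3LYP-D3(BJ)/def2-TZVP, the methyl member one of -26.0 kcal/mol: a difference of 3.1 kcal/mol, and the methyl member lies lower.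

The difference, the methyl member's reaction energy less the formyl member's, is itself a reaction energy: that of a formal exchange, the methyl member's reaction run forwards and the formyl member's run backwards.

The shifts from B3LYP-D3(BJ)/def2-SVP to B3LYP-D3(BJ)/def2-TZVP are +17.6 kcal/mol (the formyl member) and +17.9 kcal/mol (the methyl member); with its sign, the difference is -3.4 kcal/mol before and -3.1 kcal/mol after the change, 0.3 kcal/mol apart.

For 480 pairs from 376 reactions of the class, this change of level shifts a reaction energy by 18.3 kcal/mol and the difference within a pair by 0.6 kcal/mol, median sizes; in eight pairs out of ten the difference changes by at most 1.5 kcal/mol; for the 374 pairs that can be ranked at B3LYP-D3(BJ)/def2-SVP, the ranking at B3LYP-D3(BJ)/def2-TZVP is the same in 329, reversed in 2 and too close to call in 43; that count includes this pair.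

Given a further pair from this class, no correction is applied: the difference at B3LYP-D3(BJ)/def2-SVP is taken over at B3LYP-D3(BJ)/def2-TZVP, and eight times out of ten that misses by 1.5 kcal/mol or less; of the 374 ranked pairs the ranking survives in 329; one reaction energy alone shifts by 18.3 kcal/mol in the median, at least double the 0.6 kcal/mol of a difference; whether either level is right in itself, these counts do not say.

In this pair the difference changes by 0.3 kcal/mol, within the rule's 1.5 kcal/mol; at B3LYP-D3(BJ)/def2-SVP as at B3LYP-D3(BJ)/def2-TZVP, the lower reaction energy belongs to the methyl member.

How often such an estimate holds was counted on some computed cases of the class; for further cases it may hold less often.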